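Student: How high is the barrier when `CCC=O` and `NO` trade bonds to give `CC` and `O=CNO`, and how close does a forecast made from the drawings alone come?

Tutor: Let us begin with what the forecaster could see. It had the drawn structures, the list of bonds that change, the level of theory and the medium. It had no energy, no length and no bond order from any calculation.

Here is the labelled reaction: `C[CH2:3][CH:5]=O.O[NH2:1]>>C[CH3:3].O=[CH:5][NH:1]O`. The drawings show four changes. C3-C5 breaks, and N1-H1 breaks. C3-H1 forms, and C5-N1 forms. The four reacting atoms, C3, H1, N1 and C5, make up a ring of four atoms at the transition state. C5 carries the carbonyl oxygen, N1 carries a hydroxyl group, and C3 carries a methyl group.

Now the reasoning from the drawings. The forecaster reasoned that an exchange of two single bonds for two others inside a four-membered ring should be intrinsically costly. It reasoned that the electrons of the two breaking bonds could overlap only poorly with the orbitals of the two forming bonds. The forecaster thought that the carbonyl oxygen would make C5 electrophilic, and it thought that this would help the nitrogen lone pair somewhat. To the forecaster the hydroxyl group on N1 and the methyl group next to C3 would matter little. On that footing it expected a high barrier.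

For the look of the transition state, the forecaster assumed a product side of lower energy, and it reasoned that this would pull the transition state toward the reactants. The forecaster argued that the demands of the ring would nevertheless keep it near the middle. Its guess for the position was central. The forecaster pictured H1 bridging between carbon and nitrogen, and it expected a stretched distance for the forming bond from C3 to H1. It expected the bond between C5 and N1 to be long as well, to be closed only once the carbon-carbon bond was largely broken.

Now the geometry of the saddle point. The calculation gives 1.47 Å for C3-H1 and 1.58 Å for C5-N1 and 1.25 Å for N1-H1 and 2.07 Å for C3-C5 at the transition state. A word on definitions comes next: charges are IAO charges and bond orders are Wiberg bond orders in the IAO basis, at B3LYP-D3(BJ)/def2-SVP on the data set's geometries. On the two forming bonds: the bond order of C5-N1 at the transition state, 0.78, is larger than that of C3-H1, 0.30. On the two breaking bonds: the bond order of N1-H1 at the transition state, 0.47, and that of C3-C5, 0.42, are about the same. Over all four bonds, on average the four forming and breaking bonds stand at 50% of their change in bond order at the transition state.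

Then the energies, and a convention for them: what follows is electronic energy at B3LYP-D3/TZVP in the gas phase wherever nothing else is named, with each barrier counted from the separate reactants, each as the data set optimised it on its own. The RGD1 data set gives the energies, at B3LYP-D3/TZVP; ours, on the set's geometries, are the bond orders and charges, at B3LYP-D3(BJ)/def2-SVP; the set assigned the saddle point to this reaction with a trained classifier, and it reports no path followed from it at a DFT level. For the climb the calculation gives a barrier of 63.1 kcal/mol in electronic energy at B3LYP-D3/TZVP in the gas phase (above the separate reactants, each as the data set optimised it on its own). Between the two sides it gives a reaction energy of -11.4 kcal/mol in electronic energy at B3LYP-D3/TZVP in the gas phase (between the molecules of the two sides, each as the data set optimised it on its own). For the way back it gives a 74.5 kcal/mol reverse barrier in electronic energy at B3LYP-D3/TZVP in the gas phase (above the separate products, each as the data set optimised it on its own).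

That leaves the verdicts, item by item. On the barrier: the blind forecast of 70.0 kcal/mol for the barrier in electronic energy at B3LYP-D3/TZVP in the gas phase (above the separate reactants, each as the data set optimised it on its own) came out 6.9 kcal/mol too high. On the position of the transition state: the blind forecast that the transition state would be central holds: the transition state is central. On the bond from carbon to hydrogen: the blind forecast of 1.45 Å for C3-H1 at the transition state came out 0.02 Å too short, which counts as a hit. On the bond from carbon to nitrogen: the forecast of 1.75 Å for C5-N1 came out 0.17 Å too long.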